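The forecaster could see only the structures, the bonds that change, the level and the medium, and it could see no number of the calculation. The reaction as drawn is `[C@@H]12C[C@H]([N:7](CCC[CH2:8][Br:5])Cc3c(n(c(C)c3)-c3ccc(Cl)cc3)C)[C@H](C2)CC1>>c1c(ccc(c1)-n1c(C)c(C[N+:7]2([C@@H]3[C@@H]4C[C@@H](CC4)C3)CCC[CH2:8]2)cc1C)Cl.[Br-:5]`. The step is a displacement of bromide by an amine of the same chain, which closes a ring. In the reactant N7 carries a methylene link to a substituted pyrrole ring, a bicyclic group, and the four-carbon chain that bears Br5 on C8. N7-C8 forms and C8-Br5 breaks. The product has a five-membered ring around a positively charged nitrogen, and bromide stands apart as an anion.

The forecaster reasoned that two neutral groups would become a separated cation and anion within one molecule. It reasoned that nothing in the gas phase would receive the developing charges, so the step should be hard. The forecaster judged that the four-carbon tether would make the ring closure favourable. It expected the alkyl groups on nitrogen to help carry the positive charge, and it thought the large framework could absorb some of that charge. From these opposing points the forecaster inferred a definite figure for the barrier. The forecaster expected the carbon-bromine bond to be strongly stretched at the saddle point. It reasoned that N7-C8 should be fairly advanced there, since charge separation in the gas phase would have to be paid for by bonding to the nitrogen. It guessed a length for each of these two bonds.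

The neural network potential OrbMol v2 provided structures and energies. Barriers start from the minimum on the reactant side, in gas-phase electronic energy. For the height of the step, the computation gives a barrier that comes to 19.7 kcal/mol. The blind forecast of 23.0 kcal/mol for the barrier turned out 3.3 kcal/mol too high. Beside the barrier stands a reaction energy that comes to -3.3 kcal/mol from start to end of the path, where the products remain together as an ion pair. The path was traced from a single starting conformer.

The bond to bromine comes next, with C8-Br5 measuring 1.96 Å in the path's first minimum and C8-Br5 measuring 2.48 Å at the transition state. The forecast of 2.60 Å for C8-Br5 was 0.12 Å too long. GFN2-xTB provided the Wiberg bond orders. In these terms the two changing bonds appear with C8-Br5 with a bond order of 0.57 at the saddle point and N7-C8 with a bond order of 0.29. The account of lengths returns to the new bond on the nitrogen side, with an N7-C8 length of 1.52 Å at the end of the path and N7-C8 measuring 2.12 Å at the transition state. The forecast of 2.05 Å for N7-C8 turned out 0.07 Å too short. The potential stands in for ωB97M-V in def2-TZVPD.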